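Student: What does a second hydroxy group on the furan ring do to the barrier of this ring contraction?

Tutor: Start with the two structures as drawn. The hydrogen member is `C[c:7]1[c:8](O)o[cH:2][cH:9]1` and the hydroxy member is `C[c:7]1[c:8](O)o[c:2](O)[cH:9]1`. In both, C8 and C2 are the two carbons that flank the ring oxygen. C8 bears a hydroxy group in both members, and its neighbour C7 bears a methyl group. The one change sits on C2, which bears a hydrogen in one member and a hydroxy group in the other. C2 is itself a reacting atom. The bond C8-C2 forms across the ring, and with the ring oxygen it closes a ring of three atoms, as in `C[C:7]1=[CH:9][CH:2]2O[C:8]21O` and `C[C:7]1=[CH:9][C@@:2]2(O)O[C@:8]21O`. The carbons C8, C7, C9 and C2 then make up a ring of four atoms that is fused to it.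

From the structures alone, a forecaster reasoned as follows. The forecaster argued that a second hydroxy group conjugated into the ring should stabilise the reactant, so that breaking the delocalisation would cost extra. It reasoned that both ends of the new bond would then carry oxygen donors, and that bringing two such ends together should cost electrostatic repulsion. The forecaster expected the hydrogen member to have the lower barrier, by a gap that it also guessed.

Now to the energies; the level is ωB97M-V/def2-TZVP//B3LYP-D3(BJ)/def2-SVP in the gas phase and the energies are given in electronic energy, unless something else is named; a barrier is counted from the minimum at the reactant end of the path. For the effect of the change, the calculation gives that the barrier in electronic energy above the minimum at the reactant end of the path at ωB97M-V/def2-TZVP//B3LYP-D3(BJ)/def2-SVP in the gas phase of the hydroxy member lies 4.0 kcal/mol below that of the hydrogen member. On which member lies below: the blind forecast that the hydrogen member would have the lower barrier does not hold: the barrier in electronic energy above the minimum at the reactant end of the path at ωB97M-V/def2-TZVP//B3LYP-D3(BJ)/def2-SVP in the gas phase for the hydrogen member, 91.1 kcal/mol, is higher than that for the hydroxy member, 87.1 kcal/mol. On the size of the gap: the blind forecast of 3.0 kcal/mol for the gap by which the hydrogen member would lie below the other, both barriers taken in electronic energy above the minimum at the reactant end of the path at ωB97M-V/def2-TZVP//B3LYP-D3(BJ)/def2-SVP in the gas phase, came out 7.0 kcal/mol too large.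

Next look at where the step ends. By the calculation, the reaction energy in electronic energy between the minima at the two ends of the path at ωB97M-V/def2-TZVP//B3LYP-D3(BJ)/def2-SVP in the gas phase for the hydrogen member, 61.3 kcal/mol, is higher than that for the hydroxy member, 60.1 kcal/mol. On the place of the saddle point along the path, the transition state is central in both members.

Then come the two carbons that are being joined. A word on the terms: the charges are IAO charges and the bond orders are of Wiberg's kind, in the IAO basis, at B3LYP-D3(BJ)/def2-SVP. The changed group stands on C2, and there the calculation gives that the charge on C2 at the transition state of the hydrogen member, -0.24 e, is more negative than that at the transition state of the hydroxy member, 0.48 e. At the other end of the new bond, the calculation gives that the charge on C8 at the transition state of the hydroxy member, 0.09 e, is more negative than that at the transition state of the hydrogen member, 0.51 e.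

Does the charge on C8 at the transition state go along with the barrier in this pair?

In this pair the lower barrier in electronic energy above the minimum at the reactant end of the path at ωB97M-V/def2-TZVP//B3LYP-D3(BJ)/def2-SVP in the gas phase goes with the less positive charge on C8 at the transition state.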